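`[CH2:1]=[S+:6][O-:8].C[C:4](C)=[CH:2]C=O>>C[C:4]1(C)[O:8][S:6][CH2:1][C@@H:2]1C=O`

`[CH2:1]=[S+:6][O-:8].C[C:4](C)=[CH:2]C(F)(F)F>>C[C:4]1(C)[O:8][S:6][CH2:1][C@@H:2]1C(F)(F)F`

Taken from left to right as drawn, each of the two reactions is a 1,3-dipolar cycloaddition of a sulfine (a thiocarbonyl oxide) to an alkene.

The formyl member carries a formyl group on C2 where the trifluoromethyl member carries a trifluoromethyl group; that is the single change between the two structures. On the left-hand side of each reaction stand two molecules. One is the sulfine, identical in both members, in which the methylene carbon C1 is doubly bonded to S6, and S6, with a positive formal charge, is bonded to O8, which has a negative one. The other is the alkene, with a double bond C2-C4; C4 bears two methyl groups, and C2 bears a hydrogen and the changed group. On the right-hand side of each reaction stands a single neutral molecule, a five-membered ring of C1, C2, C4, O8 and S6. This ring has two bonds that the left-hand side lacks: C1-C2 and O8-C4. C1-S6 drops to a single bond, C2-C4 drops to a single bond, and the formal charges on S6 and O8 are gone. The changed group stands directly on C2, an atom whose bonds change: at the left on a carbon of the alkene double bond, at the right on the ring carbon that carries the new bond C1-C2.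

A difference of 1.0 kcal/mol or less is too close to call; above that, the lower reaction energy is the more negative or less positive one; one definition serves both members: right-hand side less left-hand side, taken between the separate, relaxed molecules of the two sides; what is compared throughout is the electronic reaction energy in the gas phase; the structures of reactants and products were optimised once, at B3LYP-D3(BJ)/def2-SVP, and both levels use them.

At M06-2X/def2-TZVP the reaction energy of the formyl member is -36.7 kcal/mol and that of the trifluoromethyl member -39.7 kcal/mol: a difference of 3.0 kcal/mol, and the trifluoromethyl member lies lower.

For the reaction energy at ωB97M-V/def2-TZVP the calculation returns -35.5 kcal/mol for the formyl member and -38.6 kcal/mol for the trifluoromethyl member; the trifluoromethyl member's reaction energy is the lower of the two, by 3.1 kcal/mol.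

The difference, the trifluoromethyl member's reaction energy less the formyl member's, is itself a reaction energy: that of a formal exchange, the trifluoromethyl member's reaction run forwards and the formyl member's run backwards.

From M06-2X/def2-TZVP to ωB97M-V/def2-TZVP, +1.2 kcal/mol is the shift of the formyl member's reaction energy and +1.1 kcal/mol that of the trifluoromethyl member's; the difference between the two changes by 0.1 kcal/mol, from -3.0 kcal/mol to -3.1 kcal/mol.

The count for this class covers 495 pairs built from 378 reactions: this change of level shifts a reaction energy by 0.6 kcal/mol and the difference within a pair by 0.3 kcal/mol, median sizes; in eight pairs out of ten the difference changes by at most 0.8 kcal/mol; a lower member can be named at M06-2X/def2-TZVP in 368 pairs: at ωB97M-V/def2-TZVP the same member is lower in 346, the other in none, and the call is too close in 22; the pairs counted for the class include this pair.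

In the case of one more pair from this class, estimate the difference at ωB97M-V/def2-TZVP by the one at M06-2X/def2-TZVP; eight times out of ten the two lie within 0.8 kcal/mol; in 346 of the 368 ranked pairs the lower member stays the same; for a single reaction energy the median shift is 0.6 kcal/mol: at least twice a difference's 0.3 kcal/mol; the counts compare one setting with the other and give no verdict on either level.

The rule, applied to this pair, misses by 0.1 kcal/mol, within the 0.8 kcal/mol allowed; and the trifluoromethyl member keeps the lower reaction energy from M06-2X/def2-TZVP to ωB97M-V/def2-TZVP.

How often such an estimate holds was counted on some computed cases of the class; for further cases it may hold less often.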